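`O=[CH:7][C:3]1([CH:1]=O)CO1`

Look at C3 in this reaction: `O=[CH:7][C:3]1([CH:1]=O)CO1>>O=[CH2:7].O=[C:1]=[C:3]1CO1`. Two formyl groups sit on it, one built on C1 and one on C7, and C3 is also a member of a three-membered ring with an oxygen and a methylene carbon. In this step a carbon-hydrogen bond forms, a carbon-carbon bond breaks, a carbon-hydrogen bond breaks and a carbon-carbon single bond becomes a double bond; the steps of its class, steps that start from one molecule, taken from two public data sets and computed anew, all share this pattern of bonds between the same elements. In the steps of one class the same bonds change and the same ones share an atom; the members have at most 10 non-hydrogen atoms.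

What is the reactant, then? It is an epoxide that carries two aldehyde groups on one ring carbon, and it is the only molecule you start from. What sits on the two aldehyde carbons? C1 bears a carbonyl oxygen and the hydrogen H1, and C7 bears a carbonyl oxygen and a hydrogen of its own. Which hydrogen moves? H1 does, from one aldehyde carbon to the other: the C1-H1 bond breaks and the C7-H1 bond forms. What happens to C7? The C3-C7 bond breaks, and C7 leaves as formaldehyde, `[CH2:7]=O`, now bearing two hydrogens. The C1-C3 bond rises to a double bond. That gives a ketene, `O=[C:1]=[C:3]1CO1`, in which C1 bears its oxygen and C3 and no hydrogen. At the saddle point, C1, C3, C7 and H1 form a ring of four atoms.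

Geometries from B3LYP-D3(BJ)/def2-SVP; on them electronic energies in the gas phase, barriers from the minimum at the reactant end of the path. This step's barrier reads 67.2 kcal/mol at B3LYP/def2-SVP and 67.4 kcal/mol at B3LYP-D3(BJ)/def2-SVP, a move by +0.2 kcal/mol. Its class, 309 steps computed alike, has a median of -0.2 kcal/mol for that change, with eight of ten from -0.6 kcal/mol to +0.3 kcal/mol: this step lies inside that span. A small median move, -0.2 kcal/mol: the allowance is what to mind; the barrier at B3LYP-D3(BJ)/def2-SVP of a next step computed alike is estimated by its barrier at B3LYP/def2-SVP with the class's median added, give or take 0.5 kcal/mol: in the class itself that held for eight of ten or more of the steps. This step's own barriers, 67.2 kcal/mol at B3LYP/def2-SVP and 67.4 kcal/mol at B3LYP-D3(BJ)/def2-SVP, differ by 0.2 kcal/mol; with the median added the sum reads 67.0 kcal/mol and misses by 0.4 kcal/mol: within the allowance; here the barrier at B3LYP/def2-SVP taken as it is lies nearer than the sum. This step is itself among the 309 steps counted.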